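`CC(C(N)N)[C:3](C)=[O:5].[H][H]`

The forecaster thought that nothing would help this step along: no metal, no base, no protic helper. Let us draw what it had in front of it. There is a hydrogen molecule and a ketone, with C3 doubly bonded to O5. C3 bears a methyl group and a branched carbon, and that branched carbon carries a methyl group and a carbon with two amino groups. In this step C3-Ha forms, O5-Hb forms, Hb-Ha breaks and C3-O5 drops to a single bond.

The forecaster reasoned that the hydrogen molecule would have to be broken in a four-membered arrangement of C3, O5, Hb and Ha. It reasoned that this molecule would offer a very strong, nonpolar bond to break. The forecaster reasoned that the two alkyl groups on C3 would donate electron density and leave the carbonyl carbon only modestly electrophilic. It thought that the remote diaminomethyl group would be too far away to take part. The forecaster argued that the overlap needed to shift the hydrogen pair onto carbon and oxygen would be poor. It assumed that much of the old bond would have to go before the new bonds could offer compensation. The forecaster judged that all of this would show in the barrier counted from the encounter complex.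

For the geometry, the forecaster pictured both new bonds as partly formed but still long. The forecaster reasoned that the more electronegative O5 would pull Hb in, and it expected O5-Hb to be the shorter of the two. It judged that the reaction would be mildly exothermic with each bond partway formed, and it concluded that the transition state would be central.

Let us turn to the calculation and give the molecules their names. Partner A is `[H][H]`, which bears Hb and Ha, and partner B is `C[C:3](=[O:5])C(C)C(N)N`, which bears C3 and O5.

We begin with the pair of hydrogens. The hydrogen molecule enters with Hb-Ha measuring 0.76 Å at the reactant end of the path, and the saddle point has Hb-Ha measuring 1.01 Å at the transition state. Now we look at the carbon side of the ring, where the optimised structure has C3-Ha measuring 1.52 Å. The forecast of 1.50 Å for C3-Ha came out 0.02 Å too short, which counts as a hit. Across the ring, on the oxygen side, we find O5-Hb measuring 1.35 Å. The forecast of 1.32 Å for O5-Hb came out 0.03 Å too short, which counts as a hit. For scale, the finished molecule has C3-Ha measuring 1.11 Å at the product end of the path and O5-Hb measuring 0.97 Å.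

What motion carries the atoms over the top? The saddle point has a single imaginary frequency of 2174i cm-1, and we can ask which bonds move in it. O5-Hb makes up 44% of the stretching of the three forming and breaking bonds in the imaginary mode, Hb-Ha makes up 42% of the stretching of the three forming and breaking bonds in the imaginary mode, and C3-Ha makes up 14% of the stretching of the three forming and breaking bonds in the imaginary mode. Along the path the bonds change in one stage.

Lengths alone leave us wanting a second yardstick for the bonds, so let us fix one on the board: charges are IAO charges and bond orders are Wiberg bond orders in the IAO basis, at B3LYP-D3(BJ)/def2-SVP. The two new contacts show a bond order of 0.37 for C3-Ha at the transition state and a bond order of 0.22 for O5-Hb. The two old bonds show a bond order of 0.28 for Hb-Ha and a bond order of 1.11 for C3-O5. Expressed as progress, C3-Ha has covered 39% of the way to its product bond order, and O5-Hb has covered 24% of the way to its product bond order. For the bond being broken, Hb-Ha has covered 71% of the way to its product bond order. On average the three forming and breaking bonds stand at 45% of their change in bond order, and the calculation adds a synchronicity of 0.70 at the transition state. The blind forecast that the transition state would be central holds: this is a central transition state.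

Where does the charge go? We follow it atom by atom around the ring. The hydrogen bound to oxygen in the end has 0.02 e on Hb at the reactant end of the path and then 0.34 e on Hb at the transition state. Its companion has -0.03 e on Ha at the reactant end of the path and then -0.09 e on Ha at the transition state. The oxygen has -0.42 e on O5 at the reactant end of the path and then -0.65 e on O5 at the transition state, and the carbon has 0.39 e on C3 at the reactant end of the path and then 0.34 e on C3 at the transition state. Between the molecules, partner A has given up 0.25 e of charge at the transition state, and partner B has taken up 0.25 e of charge at the transition state. The frontier orbitals are the next thing to put on the board. The gap from the HOMO of partner A to the LUMO of partner B at B3LYP-D3(BJ)/def2-SVP, 10.8 eV, is larger than the gap from the HOMO of partner B to the LUMO of partner A at B3LYP-D3(BJ)/def2-SVP, 8.1 eV.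

That leaves the energy, and we agree on our terms before we write any of it down: barriers are counted from the complex of the two partners; unless something else is named they are given in electronic energy, in the gas phase, at ωB97M-V/def2-TZVP//B3LYP-D3(BJ)/def2-SVP. Reshaping each molecule to its saddle-point form has a price. The electronic distortion energy of partner A at B3LYP-D3(BJ)/def2-SVP in the gas phase, 16.2 kcal/mol, is smaller than that of partner B, 21.6 kcal/mol. Beside these stands an electronic interaction energy of 31.3 kcal/mol between the two distorted partners at the transition state at B3LYP-D3(BJ)/def2-SVP in the gas phase. Across the whole step we have a reaction energy of -18.8 kcal/mol in electronic energy between the minima at the two ends of the path at ωB97M-V/def2-TZVP//B3LYP-D3(BJ)/def2-SVP in the gas phase. Now for the height of the climb. From the separated molecules, the calculation offers a barrier in electronic energy above the separated molecules at B3LYP-D3(BJ)/def2-SVP in the gas phase that comes to 69.2 kcal/mol. Our reference height is a barrier in electronic energy above the complex of the two partners at ωB97M-V/def2-TZVP//B3LYP-D3(BJ)/def2-SVP in the gas phase that comes to 68.0 kcal/mol. The blind forecast of 80.0 kcal/mol for the barrier in electronic energy above the complex of the two partners at ωB97M-V/def2-TZVP//B3LYP-D3(BJ)/def2-SVP in the gas phase came out 12.0 kcal/mol too high.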